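`C[NH:8][CH3:5].[H]/[N:3]=[CH:4]\C(C)(C)C`

Question: which bonds change when dimethylamine meets an imine that bears a tert-butyl group, and what barrier does the step have? The ring of four reacting atoms at the saddle point, C4, N3, C5 and N8, belongs to this reaction: `C[NH:8][CH3:5].[H]/[N:3]=[CH:4]\C(C)(C)C>>CC(C)(C)[CH:4]([NH:3][CH3:5])[NH:8]C`. The steps classed with this one are steps that start from two molecules, taken from a public data set and computed anew; they share one pattern of bonds with it: two carbon-nitrogen bonds form, a carbon-nitrogen bond breaks and a carbon-nitrogen double bond becomes a single bond. Membership goes by the changing bonds and by which of them share an atom, not by what else the molecules bear; the largest member has 10 non-hydrogen atoms. The amine is dimethylamine: its nitrogen N8 carries one hydrogen and two methyl groups, and C5 is the carbon of one of them. The imine has a double bond between N3 and C4. N3 carries one hydrogen; C4 carries one hydrogen and a tert-butyl group, a quaternary carbon with three methyl groups. On the amine side C5-N8 breaks, and N3-C5 forms, which puts the methyl carbon C5 on the imine nitrogen. C4-N8 forms, which joins the amine nitrogen to the imine carbon. C4-N3 drops to a single bond. Two molecules give one product, in which C4 is a saturated carbon with two nitrogen neighbours beside its hydrogen and its tert-butyl group. N3 and N8 now each bear one methyl group and one hydrogen, and the two methylamino groups on C4 are identical as drawn. In this class two molecules meet at the saddle point; level, geometries and harmonic frequencies: B3LYP-D3(BJ)/def2-SVP; ideal gases, 298.15 K, 1 atm each; barriers count from the separated molecules. To reach a free energy of activation the electronic barrier is corrected for zero-point energy, for thermal enthalpy and, through minus the temperature times its change, for entropy. This step's barrier: 74.9 kcal/mol in electronic energy, 87.7 kcal/mol in free energy; the correction is +12.8 kcal/mol. At the saddle point the two partners travel and tumble as one body; the free motion that is lost shows in the entropy term, +13.3 kcal/mol by itself. The class is counted over 102 steps: their median correction is +13.9 kcal/mol, and four in five of them fall between +12.0 kcal/mol and +15.1 kcal/mol; the step told here lies inside that range. With 13.9 kcal/mol added, the electronic barrier met the barrier in free energy within 1.9 kcal/mol in at least four of five counted steps; the same serves for a further step of the class. Tried on this step: 74.9 kcal/mol and 13.9 kcal/mol add up to 88.8 kcal/mol; the calculation gives 87.7 kcal/mol: 1.1 kcal/mol off, inside the margin.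

How often such an estimate holds was counted on some computed cases of the class; for further cases it may hold less often.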